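The question: which bonds change, in what sequence and over what barrier, in the step `O=c1o[cH:3][cH:9][cH:4][c:1]1C(F)(F)F.CS[C:6]#[CH:5]>>CS[C:6]1=[CH:5][C@H:3]2OC(=O)[C@:1]1(C(F)(F)F)[CH:4]=[CH:9]2`?

The answer starts from the drawn structures. In the six-membered ring of the pyrone, C1 carries the trifluoromethyl group and stands next to the carbonyl carbon of the ester group. C3 carries a hydrogen and is bonded to the ring oxygen. C9 and C4 link C3 to C1 on the other side of the ring. In the alkyne, C6 carries the methylthio group and C5 carries a hydrogen. Two bonds form, C1-C6 and C3-C5. The drawn product has a double bond at C4-C9 and another at C6-C5.

As drawn, from left to right, this step is a Diels-Alder reaction of a 2-pyrone with an alkyne.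

From these structures, the forecaster reasoned that the ester group and the trifluoromethyl group made the ring electron-poor. It reasoned that the sulfur on C6 would raise the electron density at C5, and that C5 would be the nucleophilic end of the alkyne. The forecaster expected C3-C5 to form sooner than C1-C6, because C3 would be the more electrophilic terminus in a polarized sense. It expected one continuous stage with no intermediate. The forecaster reasoned that alkynes were poorer dienophiles than alkenes, and that the ring would lose its conjugation. It thought that these costs would be partly offset by the match between the partners. It expected a central transition state.

For the numbers that come, the level is B3LYP-D3(BJ)/def2-SVP in the gas phase and the energies are given in electronic energy, unless something else is named; a barrier is counted from the complex of the two partners. Also, the charges are IAO charges and the bond orders are of Wiberg's kind, in the IAO basis.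

The pairs of atoms to watch along the path are C1 with C6 and C3 with C5. 1% into the stretch of the path in which the bonds change, the electronic energy at B3LYP-D3(BJ)/def2-SVP in the gas phase stands at 12.4 kcal/mol above the complex of the two partners; C1-C6 is 3.19 Å long (bond order 0.02), C3-C5 is 2.41 Å long (0.08).

Where does the transition state lie? The transition state lies at 26% of the stretch of the path in which the bonds change. The blind forecast that the transition state would be central does not hold: judged by how far the bond changes have come at the transition state, 34% on average (under 40% early, over 60% late), the transition state is early; the per cent of the stretch says where it lies on the way, which is another measure.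

How high is the barrier? The calculation gives a 30.1 kcal/mol barrier in electronic energy above the complex of the two partners at ωB97M-V/def2-TZVP//B3LYP-D3(BJ)/def2-SVP in the gas phase. Beside it stands a 24.2 kcal/mol barrier in electronic energy above the complex of the two partners at B3LYP-D3(BJ)/def2-SVP in the gas phase. The blind forecast of 24.0 kcal/mol for the barrier in electronic energy above the complex of the two partners at B3LYP-D3(BJ)/def2-SVP in the gas phase came out 0.2 kcal/mol too low, which counts as a hit.

Do the two new bonds change together or one after the other? The blind forecast that C3-C5 would change before C1-C6 along the path holds: along the path C3-C5 changes before C1-C6. In figures, C3-C5 is half changed at 24% of the stretch of the path in which the bonds change, and C1-C6 is half changed at 67% of that stretch.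

As for the shape of the path, the blind forecast that the path would run in one stage holds: the path has a single stage.

Look again at C1-C6 and C3-C5. 99% into the stretch of the path in which the bonds change, the electronic energy at B3LYP-D3(BJ)/def2-SVP in the gas phase stands at 11.6 kcal/mol below the complex of the two partners; C1-C6 is 1.73 Å long (bond order 0.85), C3-C5 is 1.52 Å long (0.98).

The point at 99% of that stretch is not the path's end: its energy stands 14.9 kcal/mol above the minimum at the product end of the path. The step has a reaction energy in electronic energy between the minima at the two ends of the path at B3LYP-D3(BJ)/def2-SVP in the gas phase that comes to -26.5 kcal/mol.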